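How high is the barrier of this one step? I write it down: `O(C[CH:7]=[CH2:4])c1[c:3]c2CCc3cc(ccc3/C(c2nc1)=C1\CCN(C(=O)OCC)C=C1)Cl>>Clc1ccc2/C(c3c(CCc2c1)[c:3]1c(cn3)OC[CH:7][CH2:4]1)=C1/C=CN(CC1)C(=O)OCC`. This is a six-membered ring closure by an aryl radical onto an allyl group.

I read the left side. C3 is the radical carbon, a member of the pyridine ring, and it carries no hydrogen. Its neighbour in that ring carries the oxygen. From the oxygen runs a methylene group, then C7, then the terminal C4. C7 and C4 share the double bond.

Now the right side. C4-C3 forms. C4-C7 becomes a single bond. In the product the radical sits on C7. No drawn bond breaks. The chlorine and the carbamate group are drawn the same on both sides, so I leave them alone.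

That gives me two questions. How long is the forming bond at the saddle point? How long is the old double bond there?

The calculation puts C4-C3 measuring 2.33 Å at the saddle point, with C4-C7 at 1.35 Å in the transition state. Then I set beside these C4-C7 measuring 1.32 Å at the reactant end of the path. For the new ring I note C4-C3 at 1.51 Å in the path's last minimum, with C4-C7 at 1.48 Å at the path's end.

Now the height. For the energies, numbers mean gas-phase free energy (298 K, 1 atm, low modes treated after Grimme), measured from the reactant-side minimum. Energies and coordinates were computed with a neural network potential, OrbMol v2. This step has a barrier of 6.6 kcal/mol. Where does the step finish? It comes with a -36.3 kcal/mol reaction energy, from one end of the path to the other. The barrier comes from a single initial conformer. The potential imitates ωB97M-V with def2-TZVPD.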